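`CC[C@:1]1(c2ccc(C(C)=O)cc2)[CH2:2][C:4](=O)[O:3]1`

I start with the groups. C1 carries an ethyl group and a benzene ring, and that ring has an acetyl group para to C1. C1 also holds the ring oxygen O3 and the methylene carbon C2. C4 is a carbonyl carbon, joined to C2 and O3. So C1, C2, C4 and O3 form a four-membered ring. Here is the step as drawn: `CC[C@:1]1(c2ccc(C(C)=O)cc2)[CH2:2][C:4](=O)[O:3]1>>CC[C:1](c1ccc(C(C)=O)cc1)=[O:3].O=[C:4]=[CH2:2]`.

The step drawn here, read from left to right, is a [2+2] cycloreversion of a beta-lactone to a ketene and a carbonyl compound.

I read off the bonds. C1-C2 breaks. O3-C4 breaks. C2-C4 rises to a double bond. C1-O3 rises to a double bond. One fragment is ketene, and the other is an aryl ketone.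

What should the step cost? The forecaster reasoned that the conjugated aryl ketone would help. It argued that ketene would be a high-energy fragment. The forecaster thought that trading two single bonds for two pi bonds would cost energy, so it expected a clearly uphill step.

And the barrier? The forecaster expected C1-C2 to stretch first. O3-C4 should give way then. It reasoned that C1 could carry partial positive charge. It thought the acetyl group would slightly weaken the aryl ring's support of that charge. The forecaster concluded that the barrier should be high.

Now I need numbers. I fix the convention: energies are given in electronic energy at ωB97M-V/def2-TZVP//B3LYP-D3(BJ)/def2-SVP in the gas phase, unless something else is named, and a barrier is counted from the reactant at its lowest located minimum.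

I begin with the bare electronic energy. The calculation gives a barrier in electronic energy above the reactant at its lowest located minimum at ωB97M-V/def2-TZVP//B3LYP-D3(BJ)/def2-SVP in the gas phase that comes to 55.3 kcal/mol. The blind forecast of 49.0 kcal/mol for the barrier in electronic energy above the reactant at its lowest located minimum at ωB97M-V/def2-TZVP//B3LYP-D3(BJ)/def2-SVP in the gas phase was 6.3 kcal/mol too low.

Now the kinds of energy, one at a time. Zero-point energy is my next entry. I write down a barrier in electronic energy with zero-point energy above the reactant at its lowest located minimum at ωB97M-V/def2-TZVP//B3LYP-D3(BJ)/def2-SVP in the gas phase that comes to 52.6 kcal/mol.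

The enthalpy of activation is the heat content of the saddle point minus that of the reactant, with zero-point and thermal energy included. For this step I note a barrier in enthalpy above the reactant at its lowest located minimum at ωB97M-V/def2-TZVP//B3LYP-D3(BJ)/def2-SVP in the gas phase that comes to 53.0 kcal/mol.

Free energy is the next kind. I commit to a barrier in free energy (harmonic, 1 atm) above the reactant at its lowest located minimum at ωB97M-V/def2-TZVP//B3LYP-D3(BJ)/def2-SVP in the gas phase that comes to 52.2 kcal/mol. I change the treatment of the low modes and have a barrier in free energy (low modes after Grimme, 1 atm) above the reactant at its lowest located minimum at ωB97M-V/def2-TZVP//B3LYP-D3(BJ)/def2-SVP in the gas phase that comes to 52.3 kcal/mol. I go back to the harmonic modes, change the standard state and have a barrier in free energy (harmonic, 1 M) above the reactant at its lowest located minimum at ωB97M-V/def2-TZVP//B3LYP-D3(BJ)/def2-SVP in the gas phase that comes to 52.2 kcal/mol. With both changes I write a barrier in free energy (low modes after Grimme, 1 M) above the reactant at its lowest located minimum at ωB97M-V/def2-TZVP//B3LYP-D3(BJ)/def2-SVP in the gas phase that comes to 52.3 kcal/mol.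

Now the starting point of the count. The reactant here is one molecule. Its lowest minimum is one zero. The minimum at the reactant end of the path is a starting point of its own. From that minimum I count a barrier in electronic energy above the minimum at the reactant end of the path at ωB97M-V/def2-TZVP//B3LYP-D3(BJ)/def2-SVP in the gas phase that comes to 55.3 kcal/mol.

Now where the step leads. The path ends with a 25.0 kcal/mol reaction energy in electronic energy between the minima at the two ends of the path at ωB97M-V/def2-TZVP//B3LYP-D3(BJ)/def2-SVP in the gas phase. I also note a 21.9 kcal/mol reaction energy in electronic energy between the minima at the two ends of the path at B3LYP-D3(BJ)/def2-SVP in the gas phase. The separated molecules show a 27.9 kcal/mol reaction energy in electronic energy between the separate, relaxed molecules of the two sides at ωB97M-V/def2-TZVP//B3LYP-D3(BJ)/def2-SVP in the gas phase. The blind forecast of 21.0 kcal/mol for the reaction energy in electronic energy between the separate, relaxed molecules of the two sides at ωB97M-V/def2-TZVP//B3LYP-D3(BJ)/def2-SVP in the gas phase was 6.9 kcal/mol too low.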